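In `Cl[C:8]1=[CH:9][CH2:3][CH2:10][CH:11]=[CH:13]1.C[C:5]#[C:1]C>>Cl[c:8]1[cH:9][cH:3][cH:10][cH:11][cH:13]1.C/[CH:5]=[CH:1]\C` four bonds have to be made or broken: H3-C5 and H10-C1 form, H3-C3 and C10-H10 break. As drawn, from left to right, this step is a transfer of two hydrogens from a cyclohexadiene to an alkyne, drawn as one step.

The six-membered ring of `Cl[C:8]1=[CH:9][CH2:3][CH2:10][CH:11]=[CH:13]1` carries chlorine on C8, and C3 and C10, its two neighbouring saturated carbons, each give up one hydrogen. C5 and C1, the two carbons of the triple bond in `CC#CC`, each take one of these hydrogens. In the ring, C3-C10 gains double-bond character, and the ring ends as `Clc1ccccc1`. C1-C5 drops from a triple to a double bond, and the open chain ends as `C/C=C\C`.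

How high is the climb from the two separated molecules to the saddle point? Does that number stay the same when the kind of energy changes? And what becomes of it when other levels of theory are applied to the same structures?

The height of the climb needs a fixed frame before it can be quoted. The level is ωB97M-V/def2-TZVP//B3LYP-D3(BJ)/def2-SVP in the gas phase, the energies are given in electronic energy and a barrier is counted from the separated molecules, unless something else is named. Within that frame, the step faces a 36.8 kcal/mol barrier at ωB97M-V/def2-TZVP//B3LYP-D3(BJ)/def2-SVP in the gas phase, in electronic energy, above the separated molecules.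

Now the kind of energy, beginning with the vibrations. Zero-point energy is the energy that the vibrations of a molecule keep in their lowest state. Once it enters, the step shows a 34.0 kcal/mol barrier at ωB97M-V/def2-TZVP//B3LYP-D3(BJ)/def2-SVP in the gas phase, in electronic energy with zero-point energy, above the separated molecules.

Enthalpy is the next kind of energy, and here the calculation finds a 33.4 kcal/mol barrier at ωB97M-V/def2-TZVP//B3LYP-D3(BJ)/def2-SVP in the gas phase, in enthalpy, above the separated molecules. Free energy comes after it, with a 46.2 kcal/mol barrier at ωB97M-V/def2-TZVP//B3LYP-D3(BJ)/def2-SVP in the gas phase, in free energy (harmonic, 1 atm), above the separated molecules. Treating the low modes after Grimme leads to a 46.2 kcal/mol barrier at ωB97M-V/def2-TZVP//B3LYP-D3(BJ)/def2-SVP in the gas phase, in free energy (low modes after Grimme, 1 atm), above the separated molecules.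

The standard state is the last thing to vary on this road. The harmonic treatment then comes out as a 44.3 kcal/mol barrier at ωB97M-V/def2-TZVP//B3LYP-D3(BJ)/def2-SVP in the gas phase, in free energy (harmonic, 1 M), above the separated molecules. The treatment after Grimme comes out as a 44.3 kcal/mol barrier at ωB97M-V/def2-TZVP//B3LYP-D3(BJ)/def2-SVP in the gas phase, in free energy (low modes after Grimme, 1 M), above the separated molecules.

All of these belong to one and the same saddle point. What happens when the structures stay and the level of theory alone is exchanged? Keeping the structures of the saddle point and of the minima on both sides as B3LYP-D3(BJ)/def2-SVP gave them, the barrier in electronic energy above the separated molecules in the gas phase is 25.9 kcal/mol at B3LYP-D3(BJ)/def2-SVP, 35.3 kcal/mol at M06-2X/6-31G(d), 26.2 kcal/mol at PBE0-D3(BJ)/def2-TZVP, 33.8 kcal/mol at ωB97X-D/6-311+G(d,p) and 36.8 kcal/mol at ωB97M-V/def2-TZVP.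

How does each of these levels stand against the one that produced the geometries? With B3LYP-D3(BJ)/def2-SVP as the reference, M06-2X/6-31G(d)//B3LYP-D3(BJ)/def2-SVP gives a barrier, counted from the separated molecules, that is 9.4 kcal/mol higher, in electronic energy in the gas phase. Next, with B3LYP-D3(BJ)/def2-SVP as the reference, PBE0-D3(BJ)/def2-TZVP//B3LYP-D3(BJ)/def2-SVP moves the barrier, counted from the separated molecules, by no more than 0.3 kcal/mol, in electronic energy in the gas phase: the two values count as about the same. And with B3LYP-D3(BJ)/def2-SVP as the reference, ωB97X-D/6-311+G(d,p)//B3LYP-D3(BJ)/def2-SVP gives a barrier, counted from the separated molecules, that is 7.9 kcal/mol higher, in electronic energy in the gas phase.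

What does a continuum of solvent around the molecules do to the number? The barrier, counted from the separated molecules, moves by 0.6 kcal/mol on the way from the gas phase into a conductor-like polarizable continuum model of toluene, at B3LYP-D3(BJ)/def2-SVP, in electronic energy: the two values count as about the same. In a second model, the barrier, counted from the separated molecules, rises by 1.6 kcal/mol on the way from the gas phase into the SMD (solvation model based on density) continuum model of toluene, at B3LYP-D3(BJ)/def2-SVP, in electronic energy. And in a third, the barrier, counted from the separated molecules, rises by 1.9 kcal/mol on the way from the gas phase into the SMD (solvation model based on density) continuum model of acetonitrile, at B3LYP-D3(BJ)/def2-SVP, in electronic energy.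

Where does the step lead?

The path has a reaction energy of -46.1 kcal/mol at B3LYP-D3(BJ)/def2-SVP in the gas phase, in electronic energy, between the minima at the two ends of the path.

The step has a reaction energy of -42.5 kcal/mol at ωB97M-V/def2-TZVP//B3LYP-D3(BJ)/def2-SVP in the gas phase, in electronic energy, between the minima at the two ends of the path.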